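What happens at the atoms of this step, and what can be said of its barrier?

Start from the groups on the reacting atoms in `[CH:4]#[N+:9][NH-:8].CC[N:3]=[C:1](C)C>>CC[N:3]1[CH:4]=[N:9][NH:8][C:1]1(C)C`: C4 and N8 each carry one hydrogen, an ethyl group sits on N3, and two methyl groups sit on C1.

The step drawn here, read from left to right, is a 1,3-dipolar cycloaddition of a nitrile imine to an imine.

The molecule `[CH:4]#[N+:9][NH-:8]` is a chain of three heavy atoms, C4, N9 and N8, with a triple bond between C4 and N9, a formal positive charge on N9 and a formal negative charge on N8. The other reactant, `CC[N:3]=[C:1](C)C`, has a double bond between N3 and C1. Two bonds form, C4-N3 and N8-C1. In the product `CC[N:3]1[CH:4]=[N:9][NH:8][C:1]1(C)C`, C4-N9 is drawn as a double bond, N3-C1 drops to a single bond, and no formal charge remains. The new ring there has five atoms: N3, C4, N9, N8 and C1.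

One level serves throughout, B3LYP-D3(BJ)/def2-SVP, and the energies are electronic; the zero of every barrier is the separated molecules; a solvent model enters by single points alone, on the geometries optimised in the gas phase.

For this step a barrier of 4.0 kcal/mol in a conductor-like polarizable continuum model of acetonitrile stands beside one of 2.6 kcal/mol in the SMD (solvation model based on density) continuum model of acetonitrile, a shift of -1.4 kcal/mol with the change of model.

In the class as counted, 38 steps, a median shift of -0.9 kcal/mol is found, and a span of -1.5 kcal/mol to -0.3 kcal/mol for eight of ten; this step belongs to those counted and lies within that span.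

With a further step of the class in view, its barrier in the conductor-like model of acetonitrile less 0.9 kcal/mol stands for the one in the SMD model of acetonitrile; the margin on that is 0.6 kcal/mol (so far does the span reach from its median); what the margin covers is the shift's spread among the counted steps, not a model's error; at 0.6 kcal/mol the margin is over half of the median's 0.9 kcal/mol: the rule says which way the barrier shifts rather than how far.

Taking this step as the case, 4.0 kcal/mol less 0.9 kcal/mol is 3.1 kcal/mol, beside 2.6 kcal/mol computed in the SMD model of acetonitrile, so that 0.5 kcal/mol lies between the two, inside the margin; with nothing taken off the gap would be 1.4 kcal/mol.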